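The vinyl member: `C=C[C:8]#[N+:6][O-:5].c1coc([CH:7]=[O:9])n1>>C=C[C:8]1=[N:6][O:5][C@@H:7](c2ncco2)[O:9]1`. The hydrogen member: `[CH:8]#[N+:6][O-:5].c1coc([CH:7]=[O:9])n1>>c1coc([C@H:7]2[O:5][N:6]=[CH:8][O:9]2)n1`. The two reactions shown share their class: either one, taken from left to right as drawn, is a 1,3-dipolar cycloaddition of a nitrile oxide to a carbonyl group.

Both reactions use the same aldehyde on the left-hand side: an oxazole whose ring carbon between oxygen and nitrogen carries the formyl carbon C7, double-bonded to O9. Beside it stands a nitrile oxide, the chain C8, N6, O5, with a formal plus charge on N6 and a formal minus charge on O5. The right-hand side of each reaction is one neutral molecule, and the two formal charges are gone. Two new single bonds make that molecule: C8-O9 forms and O5-C7 forms. Reading round the new ring from C8 gives N6, O5, C7, O9 and back to C8, so the product has a five-membered ring. C8-N6, a triple bond on the left, is a double bond on the right. O9-C7 drops to a single bond. C7 is a stereocentre as drawn on the right, with its hydrogen and the oxazole on it. The one group changed between the members sits on C8, an atom whose bonds change, and it is on C8 on both sides. In the vinyl member that group is a vinyl group, attached through its inner carbon straight to C8. In the hydrogen member it is a single hydrogen atom on C8.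

Two reaction energies within 1.0 kcal/mol of each other are too close to call; otherwise the more negative one is named as the lower; the four reaction energies are electronic energies, computed at B3LYP-D3(BJ)/def2-SVP; in the solvent model no structure is relaxed again: reactants and products stand as optimised in the gas phase; either member's reaction energy is a difference between the separate, relaxed molecules of the two sides: right-hand side less left-hand side. In the gas phase the vinyl member shows a reaction energy of -30.8 kcal/mol, the hydrogen member one of -28.9 kcal/mol: the vinyl member is lower in reaction energy by 1.9 kcal/mol. In a conductor-like polarizable continuum model of acetonitrile the reaction energy of the vinyl member is -28.4 kcal/mol and that of the hydrogen member -26.6 kcal/mol: the vinyl member is lower in reaction energy by 1.8 kcal/mol. The difference, the hydrogen member's reaction energy less the vinyl member's, is what a formal exchange would cost or give: the hydrogen member's reaction forwards together with the vinyl member's backwards. As the medium changes, the vinyl member's reaction energy shifts by +2.4 kcal/mol, the hydrogen member's by +2.3 kcal/mol: the difference goes from +1.9 kcal/mol to +1.8 kcal/mol, a change of 0.1 kcal/mol. For 42 counted pairs from 42 reactions of the class, by size, reaction energies shift by 2.7 kcal/mol in the median and differences change by 0.4 kcal/mol; eight in ten differences change by no more than 0.7 kcal/mol; of 40 pairs with a lower member in the gas phase, that member is still the lower in the conductor-like model of acetonitrile in 37, the other one in none, and the call is too close in 3; this pair is one of the pairs counted for the class. On a further pair from this class, take the difference in the conductor-like model of acetonitrile to be its value in the gas phase: within 0.7 kcal/mol of that value eight times out of ten; of the 40 ranked pairs the ranking survives in 37; single reaction energies are shifted at least twice as much, 2.7 kcal/mol against 0.4 kcal/mol in the median; what is measured is the change of medium, not the error of the continuum model. This pair: a change of 0.1 kcal/mol in the difference, within the 0.7 kcal/mol that covers eight pairs in ten; the vinyl member stays the lower member, in the gas phase and in the conductor-like model of acetonitrile.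

How often such an estimate holds was counted on some computed cases of the class; for further cases it may hold less often.

B3LYP-D3(BJ)/def2-SVP puts the gas-phase reaction energies too high: on the same geometries ωB97M-V/def2-TZVP gives -39.7 kcal/mol for the vinyl member and -37.1 kcal/mol for the hydrogen member.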